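I start with the drawn reactant, `N#CC/[CH:8]=[CH:9]\[CH2:1][O:7][CH:5]=[CH2:2]`. O7 links a vinyl group, C5 and C2, to an allyl unit, C1, C9 and C8. C2 and C5 carry only hydrogens. C8 carries a cyanomethyl group, so the cyano group sits one carbon away from the reacting atom. The double bond C9-C8 is drawn cis.

Now I move the bonds. C2-C8 forms. O7-C1 breaks. C5-O7 rises to a double bond, and C1-C9 rises to a double bond. C2-C5 drops to a single bond, and C9-C8 drops to a single bond. I end at the aldehyde `N#CC[C@H:8]([CH2:2][CH:5]=[O:7])[CH:9]=[CH2:1]`, with a vinyl group and a new stereocentre at C8. The reacting atoms form a ring of six atoms at the transition state, and its shape is a boat.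

How high should this be? The forecaster reasoned that the vinyl ether end has nothing on it to shift the barrier. It thought the cyano group would act only weakly from its distance. The forecaster assumed that the barrier would stay close to that of the unsubstituted parent system. It expected the boat to lie above the chair, and it reasoned that eclipsing across the ring and poor alignment of the two ends would cost the extra energy. For the reaction energy, the forecaster argued that trading an enol ether for an aldehyde should release much energy. It expected the cyano group and the new stereocentre to change this little.

I fix my convention before any energy: unless something else is named, an energy here is an electronic energy at ωB97M-V/def2-TZVP on geometries from B3LYP-D3(BJ)/def2-SVP in the gas phase, and a barrier is counted from the reactant at its lowest located minimum. With that settled, the calculation finds a barrier in electronic energy above the reactant at its lowest located minimum at ωB97M-V/def2-TZVP//B3LYP-D3(BJ)/def2-SVP in the gas phase that comes to 39.9 kcal/mol. On the height of the saddle point, the blind forecast of 33.0 kcal/mol for the barrier in electronic energy above the reactant at its lowest located minimum at ωB97M-V/def2-TZVP//B3LYP-D3(BJ)/def2-SVP in the gas phase came out 6.9 kcal/mol too low. Across the two sides I get a reaction energy of -19.7 kcal/mol in electronic energy between the separate, relaxed molecules of the two sides at ωB97M-V/def2-TZVP//B3LYP-D3(BJ)/def2-SVP in the gas phase. The blind forecast of -18.0 kcal/mol for the reaction energy in electronic energy between the separate, relaxed molecules of the two sides at ωB97M-V/def2-TZVP//B3LYP-D3(BJ)/def2-SVP in the gas phase came out 1.7 kcal/mol too high, which counts as a hit.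

Next, the starting point of the count. The path itself ends in a minimum of its own, and from there I read a barrier in electronic energy above the minimum at the reactant end of the path at ωB97M-V/def2-TZVP//B3LYP-D3(BJ)/def2-SVP in the gas phase that comes to 39.1 kcal/mol.

Then the level of theory, with the geometries kept as they are: on the geometries optimised at B3LYP-D3(BJ)/def2-SVP, the saddle point's and those of the minima on both sides, the barrier in electronic energy above the reactant at its lowest located minimum in the gas phase comes to 33.3 kcal/mol at B3LYP-D3(BJ)/def2-SVP, 34.5 kcal/mol at B3LYP/6-31G(d), 31.8 kcal/mol at B3LYP-D3(BJ)/6-31G(d), 41.3 kcal/mol at M06-2X/def2-TZVP and 39.9 kcal/mol at ωB97M-V/def2-TZVP. I take the shifts against the geometry's own level one at a time. Going from B3LYP-D3(BJ)/def2-SVP to B3LYP/6-31G(d)//B3LYP-D3(BJ)/def2-SVP, in electronic energy in the gas phase, raises the barrier, counted from the reactant at its lowest located minimum, by 1.2 kcal/mol. Going from B3LYP-D3(BJ)/def2-SVP to B3LYP-D3(BJ)/6-31G(d)//B3LYP-D3(BJ)/def2-SVP, in electronic energy in the gas phase, lowers the barrier, counted from the reactant at its lowest located minimum, by 1.6 kcal/mol. Going from B3LYP-D3(BJ)/def2-SVP to M06-2X/def2-TZVP//B3LYP-D3(BJ)/def2-SVP, in electronic energy in the gas phase, raises the barrier, counted from the reactant at its lowest located minimum, by 8.0 kcal/mol.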